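Let us begin at the reactant end of the path, with this structure in front of you: `C[O:2][C:9][CH2:1]c1ccccc1F`. Go through it atom by atom. C9 has two bonds and nothing else: one to the methoxy oxygen O2 and one to C1. C1 has four: to C9, to the ring, and to two hydrogens, one of which we will call H1. The ring holds six carbon atoms, and a fluorine stands on the ring carbon next to the point of attachment. H1 is the atom to watch.

Now set the other side beside it. Here is the whole step as drawn: `C[O:2][C:9][CH2:1]c1ccccc1F>>C[O:2]/[CH:9]=[CH:1]\c1ccccc1F`. The step drawn here, read from left to right, is a 1,2-shift of hydrogen in a singlet carbene.

Compare the two sides and you can count what has to happen. On the right, C9 carries O2, the former H1 and a double bond to C1, while C1 keeps one hydrogen and the ring. Read from left to right, C1 gives up H1 and C9 takes it up. So H1-C9 forms and H1-C1 breaks. C1-C9 rises to a double bond. Nothing else in the drawing changes its connections: the methyl group stays on O2, and the ring stays on C1.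

To follow H1 along the path you need two conventions. Unless the sentence names something else, read every energy as electronic energy at B3LYP-D3(BJ)/def2-SVP in the gas phase and every barrier as measured from the minimum at the reactant end of the path. The bond orders are of Wiberg's kind, in the IAO basis.

Now look at H1, with C1 on one side and C9 on the other. Where does it stand? 1% into the stretch of the path in which the bonds change, the electronic energy at B3LYP-D3(BJ)/def2-SVP in the gas phase stands at 5.2 kcal/mol above the minimum at the reactant end of the path; H1-C9 is 1.89 Å long (bond order 0.05), H1-C1 is 1.12 Å long (0.86).

Stay with the same three atoms, C1, C9 and H1. The path runs in one stage. Where does the transition state lie? The transition state lies at 55% of the stretch of the path in which the bonds change. And how far have the bond changes come by then? Judged by how far the bond changes have come at the transition state, 49% on average (under 40% early, over 60% late), the transition state is central; the per cent of the stretch says where it lies on the way, which is another measure.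

Return to H1, C9 and C1. Where does H1 stand at the transition state? 55% into the stretch of the path in which the bonds change, the electronic energy at B3LYP-D3(BJ)/def2-SVP in the gas phase stands at 22.8 kcal/mol above the minimum at the reactant end of the path; H1-C9 is 1.32 Å long (bond order 0.44), H1-C1 is 1.33 Å long (0.45). At 55% of that stretch the path is not yet at its end: the energy there lies 72.5 kcal/mol above the minimum at the product end of the path. The calculation gives a -49.7 kcal/mol reaction energy at B3LYP-D3(BJ)/def2-SVP in the gas phase, in electronic energy, between the minima at the two ends of the path.

How high is the barrier that H1 has to pass on this path? The climb comes out as a 22.8 kcal/mol barrier at B3LYP-D3(BJ)/def2-SVP in the gas phase, in electronic energy, above the minimum at the reactant end of the path. Right beside it, the calculation has a 24.3 kcal/mol barrier at ωB97M-V/def2-TZVP//B3LYP-D3(BJ)/def2-SVP in the gas phase, in electronic energy, above the minimum at the reactant end of the path.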